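`C[C@H:6](c1ccccc1)[CH2:7][O:9][CH:4]=[O:8]>>C[C:6](c1ccccc1)=[CH2:7].[O:9]=[CH:4][OH:8]`

`COC[C@@H:6](C)[CH2:7][O:9][CH:4]=[O:8]>>COC[C:6](C)=[CH2:7].[O:9]=[CH:4][OH:8]`

Taken from left to right as drawn, each of the two reactions is an ester pyrolysis (syn elimination of an acid from a carboxylic or carbonic ester).

The single change between the two structures is the group on C6: a phenyl ring in the phenyl member, a methoxymethyl group in the methoxymethyl member. The left-hand side of each reaction is one molecule, a formate ester in which C6 bears H6 and is joined to the methylene carbon C7, and C7 carries the ester oxygen O9. The right-hand side is two molecules: an alkene built on C6 and C7, and formic acid, which contains C4, O8, O9 and H6. The bond changes are the same in both members. The H6-O8 bond forms, while H6-C6 and C7-O9 break. C6-C7 rises to a double bond, O9-C4 rises to a double bond, and C4-O8 drops to a single bond. The changed group stands directly on C6, an atom whose bonds change, on the left-hand side and on the right-hand side alike. In the phenyl member a ring carbon is the atom bound to C6. In the methoxymethyl member a methylene carbon is bound to C6, and the ether oxygen of the group lies one atom further off.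

A reaction energy is, for both members, the difference between the separate, relaxed molecules of the two sides, left-hand side subtracted from right-hand side; the reaction energies compared are electronic ones, from the single level B3LYP-D3(BJ)/def2-SVP; lower means more negative or less positive, and a lower member is named only where the two differ by more than 1.0 kcal/mol; structures are not part of the comparison: reactants and products are the gas-phase ones in both media. Taken in the gas phase, the reaction energy is 16.5 kcal/mol in the phenyl member's case and 19.9 kcal/mol in the methoxymethyl member's: a difference of 3.4 kcal/mol, and the phenyl member lies lower. In a conductor-like polarizable continuum model of acetonitrile the phenyl member shows a reaction energy of 13.9 kcal/mol, the methoxymethyl member one of 16.6 kcal/mol: a difference of 2.7 kcal/mol, and the phenyl member lies lower. On paper, the methoxymethyl member's reaction forwards and the phenyl member's backwards add up to an exchange, whose energy is the methoxymethyl member's reaction energy less the phenyl member's. The phenyl member's reaction energy shifts by -2.6 kcal/mol between the gas phase and the conductor-like model of acetonitrile; the methoxymethyl member's shifts by -3.3 kcal/mol; with its sign, the difference is +3.4 kcal/mol before and +2.7 kcal/mol after the change, 0.7 kcal/mol apart. The count for this class covers 204 pairs built from 220 reactions: 0.4 kcal/mol is the median size of a difference's change, 2.9 kcal/mol that of a reaction energy's shift; in eight pairs out of ten the change is 0.7 kcal/mol or less; a lower member is named in the gas phase in 128 pairs; in the conductor-like model of acetonitrile that member stays lower in 115, gives way in none, and the call is too close in 13; this pair was itself counted for the class. If a further pair from the class is to be judged, the difference in the gas phase serves as the estimate in the conductor-like model of acetonitrile, to within 0.7 kcal/mol eight times out of ten; of the 128 ranked pairs the ranking survives in 115; for a single reaction energy the median shift is 2.9 kcal/mol: at least twice a difference's 0.4 kcal/mol; whether the continuum model is right in itself, these counts do not say. Carried over unchanged, this pair's difference would be off by 0.7 kcal/mol, within the 0.7 kcal/mol allowed; in the gas phase as in the conductor-like model of acetonitrile, the lower reaction energy belongs to the phenyl member.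

How often such an estimate holds was counted on some computed cases of the class; for further cases it may hold less often.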